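`[CH2:2]1[CH2:1][C:8]([c:5]2nc3sc(nc3cc2)-c2ccc(CN3CC(C(=O)O)C3)cc2F)([CH2:7][CH2:6][CH2:3]1)[c:4]1ccccc1`

Look first at the part that moves, the six-membered carbon ring C8-C1-C2-C3-C6-C7 of this molecule: `[CH2:2]1[CH2:1][C:8]([c:5]2nc3sc(nc3cc2)-c2ccc(CN3CC(C(=O)O)C3)cc2F)([CH2:7][CH2:6][CH2:3]1)[c:4]1ccccc1`. C8 is its quaternary corner and carries two aryl groups, a phenyl ring through C4 and a fused pyridine and thiazole bicycle through C5. That bicycle leads on through a fluorinated benzene ring to an azetidine acid, and the other ring corners are methylene groups. What does the ring do? The motion is a cyclohexane ring moving out of its chair. Where do the figures come from? Both energies and geometries were produced by a neural network potential named OrbMol v2. How do the two aryl groups stand on C8? C5 on C8 is equatorial and C4 on C8 is axial in the starting chair.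

The forecaster began from the unsubstituted ring, whose passage from chair to twist-boat was taken to pay mainly for eclipsing along the ring bonds at the barrier. The axial phenyl was seen pressing on the axial hydrogens at C2 and C6, while the equatorial heteroaryl group sat flat with its ring nitrogen side turned to limit contact with the neighbouring methylene hydrogens, and the starting chair was therefore judged to carry strain that the parent ring lacks. Leaving the chair was expected to swing the phenyl away from those hydrogens, and in the twist-boat neither aryl group was thought to suffer a full syn-axial contact, so the end form should have sat somewhat nearer the start than in the parent ring. The two aryl groups were also thought able to adjust their splay and keep an attractive edge-to-face contact in both forms. Against this, the barrier demanded eclipsing around C8 as the large groups passed the ring methylenes, which offset much of the relief and left the barrier only slightly under the parent value. The distant fluorinated ring and azetidine acid were given no role.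

Now the calculation. From the chair the ring moves to a twist-boat. In the chair the ring's puckering amplitude is 0.58 Å, at the saddle point 0.58 Å, in the twist-boat 0.76 Å. The measure is gas-phase electronic energy, from the starting form. The path crosses a saddle point 9.0 kcal/mol above the start. The path began from a single initial conformer. And the forecast? The guess for the barrier, 10.0 kcal/mol, proved 1.0 kcal/mol too high. Where does the path finish? The end lies 5.8 kcal/mol above the start. For end minus start the forecast was 4.5 kcal/mol, 1.3 kcal/mol too low. You can also read off 3.2 kcal/mol for the reverse step. What stands behind these energies? The potential approximates ωB97M-V/def2-TZVPD. Does the path go further? The step stops before the opposite chair, which was not computed. And the chair you began with? A chair with an axial group need not be the lower of the ring's two chairs.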